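`C1CO[B:9]([CH2:8][CH:2]=[CH2:6])O1.N#C[C:3](C#N)=[O:7]`

The ring in which the bonds change has six atoms, B9, C8, C2, C6, C3 and O7, and the cyano member shows them as drawn: `C1CO[B:9]([CH2:8][CH:2]=[CH2:6])O1.N#C[C:3](C#N)=[O:7]>>N#C[C:3](C#N)([CH2:6][CH:2]=[CH2:8])[O:7][B:9]1OCCO1`. Reading round that ring, C6-C3 forms, B9-O7 forms and C8-B9 breaks. Along the way, C2-C8 rises to a double bond, C6-C2 drops to a single bond and O7-C3 drops to a single bond. The boron partner `C=CCB1OCCO1` stays the same throughout.

The one change is on the carbonyl partner. The cyano member uses `N#C[C:3](=[O:7])C#N`, with two cyano groups on C3, and the cyanomethyl member uses `N#CCC(=O)CC#N`, with two cyanomethyl groups there. The change therefore sits directly on an atom that gains a bond.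

As a synthetic chemist I have a few plain questions. How high is the barrier in each member? What happens at the carbon that was changed? What happens at the boron end of the ring?

Energies are given in electronic energy at ωB97M-V/def2-TZVP//B3LYP-D3(BJ)/def2-SVP in the gas phase, unless something else is named, and a barrier is counted from the separated molecules. Going from the cyanomethyl member to the cyano member lowers the barrier in electronic energy above the separated molecules at ωB97M-V/def2-TZVP//B3LYP-D3(BJ)/def2-SVP in the gas phase by 1.7 kcal/mol, from 13.9 kcal/mol to 12.2 kcal/mol.

Now the transition state of each member, where the six ring atoms lie in a boat. Bond orders are Wiberg bond orders in the IAO basis and charges are IAO charges, at B3LYP-D3(BJ)/def2-SVP.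

The bond to ask about at the changed carbon is C6-C3. How long is it in each member? C6-C3 at the transition state of the cyano member, 2.45 Å, is longer than that bond at the transition state of the cyanomethyl member, 2.31 Å.

Then the boron end of the ring, B9-O7 and C8-B9. The two members are about the same in the B9-O7 distance, the C8-B9 distance and the charge on B9, all at the transition state.

How do the other bonds stand against B9-O7 within each member? Taking the cyano member, at the transition state of the cyano member, B9-O7 is further along than C6-C3, and at the transition state of the cyano member, C8-B9 is less advanced than B9-O7. Turning to the cyanomethyl member, at the transition state of the cyanomethyl member, B9-O7 is further along than C6-C3, and at the transition state of the cyanomethyl member, C8-B9 is less advanced than B9-O7. As for the place on the path, the transition state is early in both members.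

What charge sits on the ring atoms? At the changed carbon, the charge on C3 at the transition state of the cyanomethyl member, 0.35 e, is more positive than that at the transition state of the cyano member, 0.25 e. Its partner in the carbonyl group comes next: the charge on O7 at the transition state of the cyano member, -0.28 e, is more positive than that at the transition state of the cyanomethyl member, -0.31 e. At the two ends of the three-carbon chain, the charge on C6 at the transition state of the cyano member, -0.27 e, is more positive than that at the transition state of the cyanomethyl member, -0.32 e, and the charge on C8 at the transition state of the cyanomethyl member, -0.39 e, is more negative than that at the transition state of the cyano member, -0.36 e.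

The step ends with boron on O7 and the carbon chain on C3, as `C=CCC(C#N)(C#N)OB1OCCO1` for the cyano member and `C=CCC(CC#N)(CC#N)OB1OCCO1` for the cyanomethyl member. The reaction energy in electronic energy between the separate, relaxed molecules of the two sides at ωB97M-V/def2-TZVP//B3LYP-D3(BJ)/def2-SVP in the gas phase for the cyano member, -48.5 kcal/mol, is lower than that for the cyanomethyl member, -44.5 kcal/mol.

Does the C6-C3 distance at the transition state go with the barrier in this pair?

In this pair the lower barrier in electronic energy above the separated molecules at ωB97M-V/def2-TZVP//B3LYP-D3(BJ)/def2-SVP in the gas phase goes with the longer C6-C3 distance at the transition state.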